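`C=C(C(N)=O)/[CH:4]=[CH:8]\[CH:5]=[CH:9]/[CH3:7]`

The bonds I have to deal with are H7-C4 and H7-C7, so I write the step out in full: `C=C(C(N)=O)/[CH:4]=[CH:8]\[CH:5]=[CH:9]/[CH3:7]>>C=C(C(N)=O)[CH2:4]/[CH:8]=[CH:5]\[CH:9]=[CH2:7]`. H7-C4 forms. H7-C7 breaks. C4 is bonded to the carbon that carries the amide group and a methylene end. C7 is the methyl carbon at the other end of the chain. So H7 leaves C7 and lands on C4, and the atoms between them are C9, C5 and C8. I read the rest off the two sides. C8-C4 drops to a single bond. C5-C8 rises to a double bond. C9-C5 drops to a single bond. C7-C9 rises to a double bond. C7 is a methylene end in the product, and C4 carries two hydrogens there. The step drawn here, read from left to right, is a [1,5]-sigmatropic hydrogen shift.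

Now the structures I am working with. The saddle point and the minima on both sides were optimised at B3LYP-D3(BJ)/def2-SVP in gas phase. Every other level is a single point on those geometries. I keep them fixed and ask three things. How high is the barrier at the geometry's own level? What does each other level give for this one saddle point? And how many kilocalories lie between each of those levels and the geometry's own?

Unless something else is named, an energy here is an electronic energy at B3LYP-D3(BJ)/def2-SVP in the gas phase and a barrier is counted from the reactant at its lowest located minimum. I start there, and the step has a barrier of 37.6 kcal/mol in electronic energy above the reactant at its lowest located minimum at B3LYP-D3(BJ)/def2-SVP in the gas phase. Next I change only the basis set. On the same geometries that level yields a barrier of 39.3 kcal/mol in electronic energy above the reactant at its lowest located minimum at B3LYP-D3(BJ)/6-31G(d)//B3LYP-D3(BJ)/def2-SVP in the gas phase. Now I change the functional and keep the basis set of the geometry. This level comes to a barrier of 39.1 kcal/mol in electronic energy above the reactant at its lowest located minimum at ωB97X-D/def2-SVP//B3LYP-D3(BJ)/def2-SVP in the gas phase. Then a level that differs in both functional and basis set. The calculation arrives at a barrier of 40.3 kcal/mol in electronic energy above the reactant at its lowest located minimum at ωB97M-V/def2-TZVP//B3LYP-D3(BJ)/def2-SVP in the gas phase. One level remains, and it also differs in both. Here the step has a barrier of 40.1 kcal/mol in electronic energy above the reactant at its lowest located minimum at M06-2X/6-311+G(d,p)//B3LYP-D3(BJ)/def2-SVP in the gas phase.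

Now the other end of the path, the product against the reactant. The geometry's own level gives a reaction energy of 3.1 kcal/mol in electronic energy between the reactant and the product, each at its lowest located minimum at B3LYP-D3(BJ)/def2-SVP in the gas phase. With the basis set changed, the same geometries give a reaction energy of 3.7 kcal/mol in electronic energy between the reactant and the product, each at its lowest located minimum at B3LYP-D3(BJ)/6-31G(d)//B3LYP-D3(BJ)/def2-SVP in the gas phase. The next level brings a reaction energy of 2.5 kcal/mol in electronic energy between the reactant and the product, each at its lowest located minimum at ωB97X-D/def2-SVP//B3LYP-D3(BJ)/def2-SVP in the gas phase. After it I have a reaction energy of 1.6 kcal/mol in electronic energy between the reactant and the product, each at its lowest located minimum at ωB97M-V/def2-TZVP//B3LYP-D3(BJ)/def2-SVP in the gas phase. The remaining one brings a reaction energy of 2.1 kcal/mol in electronic energy between the reactant and the product, each at its lowest located minimum at M06-2X/6-311+G(d,p)//B3LYP-D3(BJ)/def2-SVP in the gas phase.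

That leaves my third question, and I take the levels in the same order. For the change of basis set, going from B3LYP-D3(BJ)/def2-SVP to B3LYP-D3(BJ)/6-31G(d)//B3LYP-D3(BJ)/def2-SVP, in electronic energy in the gas phase, raises the barrier, counted from the reactant at its lowest located minimum, by 1.7 kcal/mol. For the change of functional on the geometry's basis set, going from B3LYP-D3(BJ)/def2-SVP to ωB97X-D/def2-SVP//B3LYP-D3(BJ)/def2-SVP, in electronic energy in the gas phase, raises the barrier, counted from the reactant at its lowest located minimum, by 1.5 kcal/mol. For the first level that differs in both, going from B3LYP-D3(BJ)/def2-SVP to ωB97M-V/def2-TZVP//B3LYP-D3(BJ)/def2-SVP, in electronic energy in the gas phase, raises the barrier, counted from the reactant at its lowest located minimum, by 2.7 kcal/mol. And for the remaining level, going from B3LYP-D3(BJ)/def2-SVP to M06-2X/6-311+G(d,p)//B3LYP-D3(BJ)/def2-SVP, in electronic energy in the gas phase, raises the barrier, counted from the reactant at its lowest located minimum, by 2.5 kcal/mol.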